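`Cl[C:5]1=[CH:9][CH2:3][CH2:6]1>>Cl[C:5]([CH:9]=[CH2:3])=[CH2:6]`

`CC(C)(C)[C:5]1=[CH:9][CH2:3][CH2:6]1>>CC(C)(C)[C:5]([CH:9]=[CH2:3])=[CH2:6]`

Read from left to right, both reactions drawn here are of one class: each is an electrocyclic ring opening of a cyclobutene.

One group is all that differs: the chloro member has a chlorine atom on C5, the tert-butyl member a tert-butyl group on that same carbon. Each reactant is a four-membered carbon ring: C5 double-bonded to C9, C9 bonded to the methylene C3, C3 to the methylene C6, and C6 back to C5. In both reactions C3-C6 breaks, and no bond forms between atoms that were apart. C3-C9 rises to a double bond, C5-C6 rises to a double bond, and C9-C5 drops to a single bond. The changed group sits on C5, an atom of the ring's double bond and a neighbour of C6, one end of the breaking bond. Both products are open-chain dienes, with C3 and C6 as methylene ends and the group on C5, now an inner carbon of the chain.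

One set of geometries, from the gas phase, serves both media; no lower barrier is named where the two lie within 1.0 kcal/mol; either member's barrier starts from the reactant at its lowest located minimum; the kind of energy and the level stay the same throughout: electronic energy, at B3LYP-D3(BJ)/def2-SVP. In the gas phase one finds a barrier of 35.9 kcal/mol for the chloro member and of 36.9 kcal/mol for the tert-butyl member; at 1.0 kcal/mol apart the two are too close to call. In a conductor-like polarizable continuum model of toluene, the chloro member has a barrier of 35.7 kcal/mol and the tert-butyl member one of 36.8 kcal/mol, a gap of 1.1 kcal/mol with the chloro member as the lower. Going from the gas phase to the conductor-like model of toluene, the barrier of the chloro member moves by -0.2 kcal/mol, that of the tert-butyl member by -0.1 kcal/mol; the tert-butyl member's barrier less the chloro member's makes a gap of +1.0 kcal/mol before the change and of +1.1 kcal/mol after, a move of 0.1 kcal/mol. With 177 pairs of 120 reactions of this class counted, 0.1 kcal/mol is the median size of a barrier's move and 0.1 kcal/mol that of a gap's; eight of ten gaps move by 0.2 kcal/mol or less; the order that is called in the gas phase, in 110 pairs, stands in the conductor-like model of toluene in 108, is turned round in none and is too close to call in 2; the count takes in this pair too. As for a further pair of this class, the gap in the conductor-like model of toluene is usually found within 0.2 kcal/mol of the gap in the gas phase; a single barrier moves no further here than a gap: 0.1 kcal/mol in the median against 0.1 kcal/mol; these numbers leave aside how near the continuum model comes to the truth. This pair's own move of the gap, 0.1 kcal/mol, lies within the 0.2 kcal/mol that covers eight cases of ten; the order of the two is too close to call in the gas phase and called in the conductor-like model of toluene, with the chloro member the lower.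

How often such an estimate holds was counted on some computed cases of the class; for further cases it may hold less often.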